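`COC(=O)C[C:7](COC/[CH:8]=[CH:5]/[CH:1]=[CH2:4])=[CH2:9]`

Which bonds have to be made and broken when C4-C9 and C8-C7 appear in `COC(=O)C[C:7](COC/[CH:8]=[CH:5]/[CH:1]=[CH2:4])=[CH2:9]>>COC(=O)C[C@@:7]12COC[C@H:8]1[CH:5]=[CH:1][CH2:4][CH2:9]2`?

As drawn, from left to right, this step is an intramolecular Diels-Alder reaction.

Start on the left of the arrow, with one open-chain molecule: a methyl ester whose carbon chain also holds an ether oxygen. C8, C5, C1 and C4 make up the diene, with one double bond between C8 and C5 and another between C1 and C4. C4 is a methylene end, and C8 carries a hydrogen and the methylene group attached to the ether oxygen. The partner double bond joins C7 and C9. C9 is a methylene end, while C7 carries two methylene groups, one leading to the ester group and the other to the ether oxygen.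

On the right of the arrow, C4-C9 forms between the two methylene ends, and C8-C7 forms as well. No pair of atoms loses its connection outright. C4-C1, C5-C8 and C9-C7 each drops to a single bond, and C1-C5 rises to a double bond. The product has a six-membered ring of C7, C8, C5, C1, C4 and C9, and a five-membered ring of C7, C8, two methylene carbons and the ether oxygen. The two rings share C8-C7. C7 is now bonded to four carbon atoms, and C8 to three carbon atoms and one hydrogen.

The energies are electronic, in the gas phase; by reaction energy is meant the difference between the reactant and the product, each at its lowest located minimum; the geometries come from B3LYP-D3(BJ)/def2-SVP and stay the same at both levels.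

The reaction energy of this step is -29.0 kcal/mol at M06-2X/def2-TZVP, -32.0 kcal/mol at ωB97M-V/def2-TZVP: a shift of -3.0 kcal/mol.

Within the class, over 360 counted steps, the shift has its median at -3.2 kcal/mol; -4.0 kcal/mol to -2.5 kcal/mol holds eight of ten; among those counted, this step lies inside that span.

On a further step of the class, the estimate of the reaction energy at ωB97M-V/def2-TZVP is the value at M06-2X/def2-TZVP less 3.2 kcal/mol; 0.8 kcal/mol is the margin (how far that span reaches from its median); the margin tells how well the one level can stand in for the other in this class, not how accurate either is.

Worked on this step, -29.0 kcal/mol less 3.2 kcal/mol makes -32.2 kcal/mol, against -32.0 kcal/mol at ωB97M-V/def2-TZVP, 0.2 kcal/mol away, inside the margin.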